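As drawn, `C[N:5]([N:1]=O)[CH2:6][OH:7]` carries three groups on the amine nitrogen N5: a methyl group, the nitroso group bound through N1, and a hydroxymethyl group whose carbon is C6 and whose hydroxyl oxygen is O7. The products are the imine `C[N:5]=[CH2:6]` and nitrous acid, `O=[N:1][OH:7]`. To get from one side to the other, O7-N1 forms, N5-N1 breaks and C6-O7 breaks, while C6-N5 rises to a double bond. The hydroxyl hydrogen stays on O7 throughout. The four reacting atoms N5, C6, O7 and N1 make up a ring of four atoms at the transition state.

From the structures alone, a forecaster reasoned as follows. The forecaster pictured the hydroxyl oxygen attacking the nitroso nitrogen, with the amine nitrogen expected to depart as in a displacement. It reasoned that the nitrogen-nitrogen bond of the reactant would be the weak link and should therefore give way ahead of the carbon-oxygen bond. The forecaster thought that the carbon-oxygen bond would be cut only once the freed lone pair on the amine nitrogen could push toward the carbon. The forecaster concluded that this offset would amount to two stages behind one saddle point, and it expected that saddle point to be central. For the height of the climb, the forecaster argued that a four-membered arrangement should overlap poorly and that the nitrogen-nitrogen bond would have to be given up for little return, and from this it guessed its barrier.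

Two conventions are needed for following the path. On energies, what follows is electronic energy at B3LYP-D3(BJ)/def2-SVP in the gas phase wherever nothing else is named, with each barrier counted from the minimum at the reactant end of the path. On bonding, the bond orders are of Wiberg's kind, in the IAO basis.

The place to start looking is the reactant end of the stretch, where the question is how the oxygen stands relative to the nitroso nitrogen and what the two old bonds of the ring look like: at 1% of the stretch of the path in which the bonds change the electronic energy at B3LYP-D3(BJ)/def2-SVP in the gas phase is 21.1 kcal/mol above the minimum at the reactant end of the path, with O7-N1 at 2.40 Å (bond order 0.02), N5-N1 at 1.43 Å (1.11), C6-O7 at 1.42 Å (0.98).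

Where along this stretch does the energy peak? In the calculation, the transition state comes at 56% of the stretch of the path in which the bonds change. The blind forecast that the transition state would be central does not hold: judged by how far the bond changes have come, the transition state is late. The height of that point comes out as a barrier of 63.5 kcal/mol in electronic energy above the minimum at the reactant end of the path at B3LYP-D3(BJ)/def2-SVP in the gas phase. A single-point refinement on the same geometry yields a barrier of 67.9 kcal/mol in electronic energy above the minimum at the reactant end of the path at ωB97M-V/def2-TZVP//B3LYP-D3(BJ)/def2-SVP in the gas phase. On the height, the blind forecast of 38.0 kcal/mol for the barrier in electronic energy above the minimum at the reactant end of the path at B3LYP-D3(BJ)/def2-SVP in the gas phase was 25.5 kcal/mol too low.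

Beyond the summit the thing to inspect is what remains of the two old bonds of the ring and how the oxygen-nitrogen contact stands: at 74% of the stretch of the path in which the bonds change the electronic energy at B3LYP-D3(BJ)/def2-SVP in the gas phase is 56.7 kcal/mol above the minimum at the reactant end of the path, with O7-N1 at 1.73 Å (bond order 0.70), N5-N1 at 2.24 Å (0.17), C6-O7 at 2.33 Å (0.07).

Do the bonds change together or one after the other? For the pair that exchanges the nitroso nitrogen between its two partners, along the path O7-N1 lags behind N5-N1. The individual markers are these: N5-N1 is half changed at 32% of the stretch of the path in which the bonds change, and O7-N1 is half changed at 63% of that stretch. As to the sequence of the two old bonds of the ring, the blind forecast that N5-N1 would change before C6-O7 along the path stays open: the calculation does not settle it. Concerning the overall form of the profile, the forecast that the path would run in two stages does not hold: the path has a single stage.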